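What does "the barrier" of this ring closure actually mean, when I keep meeting several numbers for one saddle point?

Let us begin with the bonds in the step as drawn: `O=[C:3]=[C:7](C1CCCC1)/[CH:2]=[CH:6]\[CH:5]=[CH2:4]>>O=[C:3]1[CH2:4][CH:5]=[CH:6][CH:2]=[C:7]1C1CCCC1`. C3-C4 is the new bond: C3 carries the oxygen, and C4 is the terminal methylene carbon of the open chain. This new bond closes the ring. C3-C7, C2-C6 and C5-C4 each drop to a single bond. C7-C2 and C6-C5 each rise to a double bond. The cyclopentyl group stays on C7 throughout. The product has a six-membered ring.

As drawn, from left to right, this step is a six-electron ring closure of a dienylketene to a cyclohexa-2,4-dienone.

One saddle point connects these two structures, and your question splits into three smaller ones. From where is the climb counted? What happens to the number when the level of theory changes on the same geometries? And what does a continuum solvent do to it?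

We need a convention: the level is ωB97M-V/def2-TZVP//B3LYP-D3(BJ)/def2-SVP in the gas phase and the energies are given in electronic energy, unless something else is named; a barrier is counted from the reactant at its lowest located minimum. On that convention, the step has a 13.4 kcal/mol barrier in electronic energy above the reactant at its lowest located minimum at ωB97M-V/def2-TZVP//B3LYP-D3(BJ)/def2-SVP in the gas phase.

That count begins at the reactant's lowest minimum. The path through the saddle point also has a minimum at its reactant end, and that minimum is a starting point of its own. The climb from there comes out as a 9.7 kcal/mol barrier in electronic energy above the minimum at the reactant end of the path at ωB97M-V/def2-TZVP//B3LYP-D3(BJ)/def2-SVP in the gas phase.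

Now the level of theory, on unchanged geometries. On the geometries optimised at B3LYP-D3(BJ)/def2-SVP, the saddle point's and those of the minima on both sides, the barrier in electronic energy above the reactant at its lowest located minimum in the gas phase comes to 10.6 kcal/mol at B3LYP-D3(BJ)/def2-SVP, 12.6 kcal/mol at M06-2X/6-31G(d), 14.1 kcal/mol at M06-2X/def2-TZVP, 9.8 kcal/mol at PBE0-D3(BJ)/def2-SVP and 13.4 kcal/mol at ωB97M-V/def2-TZVP.

Each of these can be set against the level that produced the geometries. In electronic energy in the gas phase, the change from B3LYP-D3(BJ)/def2-SVP to M06-2X/6-31G(d)//B3LYP-D3(BJ)/def2-SVP raises the barrier, counted from the reactant at its lowest located minimum, by 2.0 kcal/mol. Against that same reference, in electronic energy in the gas phase, the change from B3LYP-D3(BJ)/def2-SVP to M06-2X/def2-TZVP//B3LYP-D3(BJ)/def2-SVP raises the barrier, counted from the reactant at its lowest located minimum, by 3.5 kcal/mol. Then, in electronic energy in the gas phase, the change from B3LYP-D3(BJ)/def2-SVP to PBE0-D3(BJ)/def2-SVP//B3LYP-D3(BJ)/def2-SVP moves the barrier, counted from the reactant at its lowest located minimum, by 0.9 kcal/mol, which counts as about the same.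

The level of the geometries also serves as the base for the solvent question, with two continuum models for each of two solvents. Going from the gas phase to a conductor-like polarizable continuum model of acetonitrile at B3LYP-D3(BJ)/def2-SVP, in electronic energy, moves the barrier, counted from the reactant at its lowest located minimum, by 0.5 kcal/mol, which counts as about the same, and going from the gas phase to the SMD (solvation model based on density) continuum model of acetonitrile at B3LYP-D3(BJ)/def2-SVP, in electronic energy, moves the barrier, counted from the reactant at its lowest located minimum, by 0.8 kcal/mol, which counts as about the same. Going from the gas phase to a conductor-like polarizable continuum model of toluene at B3LYP-D3(BJ)/def2-SVP, in electronic energy, moves the barrier, counted from the reactant at its lowest located minimum, by 0.3 kcal/mol, which counts as about the same, and going from the gas phase to the SMD (solvation model based on density) continuum model of toluene at B3LYP-D3(BJ)/def2-SVP, in electronic energy, moves the barrier, counted from the reactant at its lowest located minimum, by 0.6 kcal/mol, which counts as about the same.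

That leaves the place where the step leads. The closure has a reaction energy of -33.6 kcal/mol in electronic energy between the minima at the two ends of the path at B3LYP-D3(BJ)/def2-SVP in the gas phase. It also has a reaction energy of -33.5 kcal/mol in electronic energy between the minima at the two ends of the path at ωB97M-V/def2-TZVP//B3LYP-D3(BJ)/def2-SVP in the gas phase.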